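The bonds to be made in `C/[N:3]=[N+:9](\C)[N-:4]C(=O)C(F)F.CC(=O)[C:1]#[CH:2]>>CC(=O)[C:1]1=[CH:2][N:4](C(=O)C(F)F)[N:9](C)[N:3]1C` are N3-C1 and N4-C2, and as drawn none is broken outright. What changes beyond those two is the order of bonds already present. One reactant, `C/[N:3]=[N+:9](\C)[N-:4]C(=O)C(F)F`, is an open chain of three nitrogens. N3 carries a methyl group and is joined to N9 by a double bond. N9, the central nitrogen, carries a second methyl group and the formal positive charge. N4, at the other end of the chain, is joined to N9 by a single bond, carries the formal negative charge and bears a difluoroacetyl group through its carbonyl carbon. The other reactant, `[CH:2]#[C:1]C(C)=O`, has a terminal triple bond between C1 and C2. C1 bears an acetyl group and C2 bears one hydrogen. The two ends of the nitrogen chain meet the two ends of the triple bond: N3 bonds to C1, the carbon with the acetyl group, and N4 bonds to C2, the carbon with the hydrogen.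

In the product, `CC(=O)[C:1]1=[CH:2][N:4](C(=O)C(F)F)[N:9](C)[N:3]1C`, C1, C2, N4, N9 and N3 make up a five-membered ring. N3-N9 drops to a single bond there, and C1-C2 drops to a double bond. Each of the three nitrogens now has three single bonds and no formal charge. N3 keeps its methyl group and N9 keeps its own, so the ring carries two adjacent methyl-bearing nitrogens. The acetyl group stays on C1, next to N3, and the difluoroacetyl group stays on N4, next to C2. C2 keeps its hydrogen and is the one ring atom with a hydrogen. At the saddle point the reacting atoms form a ring of five atoms.

Each number in a solvent rests on single points at the gas-phase geometries, in electronic energy at B3LYP-D3(BJ)/def2-SVP, and is set against the gas phase; the barrier is counted from the complex of the two partners; up to 0.5 kcal/mol counts as about the same. For this ring closure the calculation finds a barrier of 12.9 kcal/mol in the gas phase. With the conductor-like model, acetonitrile lowers the barrier by 1.2 kcal/mol; toluene lowers it by 0.7 kcal/mol. With SMD, acetonitrile lowers the barrier by 1.9 kcal/mol; toluene lowers it by 1.6 kcal/mol. Between the conductor-like model and SMD the barrier differs most for toluene: by 0.9 kcal/mol, SMD's being the lower. The charges are IAO charges. The labelled atoms are the two carbons of the triple bond, C1 and C2, and the three nitrogens of the chain, N3, N9 and N4: N3-C1 and N4-C2 form at them, N3-N9 drops to a single bond, C1-C2 drops to a double bond, and N9-N4 is drawn single on both sides. Signs aside, the labelled atoms bear 0.27 e less charge at the transition state than at the reactant end of the path. In every 100 steps computed alike whose labelled atoms bear over 0.10 e less charge, signs aside, at the transition state, acetonitrile in the conductor-like model lowers the barrier in 31, raises it in 33 and leaves it about the same in 36: this step belongs to the 31 with the lower barrier; in SMD acetonitrile lowers this step's barrier.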